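`C[C:5]#[N+:3][S-:6].CO[C@@H](C)[CH:7]=[O:1]`

A methyl group sits on C5 of the nitrile sulfide `C[C:5]#[N+:3][S-:6]`, and C7 of the aldehyde `CO[C@@H](C)[CH:7]=[O:1]` bears a hydrogen and a carbon that carries a methoxy group, a methyl group and a hydrogen; the product of the two is `CO[C@@H](C)[C@@H:7]1[C:5](C)=[N:3][S:6][O:1]1`. The step drawn here, read from left to right, is a 1,3-dipolar cycloaddition of a nitrile sulfide to a carbonyl group. This way round is one of two ways in which these two partners could add; calculation alone does not settle which way such partners take in an experiment. In the nitrile sulfide, C5 is triply bonded to N3, N3 carries a formal positive charge, and the terminal S6 carries a formal negative charge. In the aldehyde, C7 is doubly bonded to O1, which has no other partner. Two bonds form: C5-C7 joins a carbon of one molecule to a carbon of the other, and S6-O1 joins the sulfur to the carbonyl oxygen. No bond between the labelled atoms is lost outright. C5-N3, drawn triple on the left, is drawn double on the right. C7-O1 drops to a single bond. The product is a five-membered ring of two carbons, one nitrogen, one sulfur and one oxygen, and it carries no formal charge. In it, C7 is a stereocentre drawn with a defined configuration, bearing its hydrogen and the methoxy-bearing side chain beside C5 and O1. A reaction energy is the difference between the separate, relaxed molecules of the two sides; the comparison is of electronic energies in the gas phase; the geometries come from B3LYP-D3(BJ)/def2-SVP and stay the same at both levels. The reaction energy of this step is -18.2 kcal/mol at B3LYP-D3(BJ)/def2-SVP, -27.4 kcal/mol at ωB97M-V/def2-TZVP; the shift is -9.2 kcal/mol. In this class, with 63 steps counted, shifts run from -10.0 kcal/mol to -6.9 kcal/mol in eight cases of ten, with a median of -8.3 kcal/mol; this step, not one of those counted, lies inside that span. On a further step of the class, the reaction energy at ωB97M-V/def2-TZVP is estimated as the one at B3LYP-D3(BJ)/def2-SVP less 8.3 kcal/mol, with a margin of 1.7 kcal/mol, as far as that span reaches from the median; that margin is on the change of level alone. Applied to this step, the rule turns -18.2 kcal/mol into -26.5 kcal/mol (less 8.3 kcal/mol); the value computed at ωB97M-V/def2-TZVP is -27.4 kcal/mol; the difference, 0.9 kcal/mol, is inside the margin.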